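To get from left to right in `C[N-:4][N+:3]#[C:6]C(F)(F)F.CO[CH:9]=[CH2:1]>>CO[C@@H:9]1[C:6](C(F)(F)F)=[N:3][N:4](C)[CH2:1]1` I have to make two new bonds, C6-C9 and N4-C1. C9-C1 drops to a single bond, and C6-N3 drops to a double bond. N4-N3 is drawn as a single bond on both sides.

Now I take the partners in turn. The left-hand one, `C[N-:4][N+:3]#[C:6]C(F)(F)F`, is a chain of three reacting atoms. N4 carries a methyl group and the formal negative charge, N3 carries the formal positive charge, and C6 carries the trifluoromethyl group. The other partner, `CO[CH:9]=[CH2:1]`, brings two reacting atoms: C9, which holds the methoxy group, and C1, the methylene end.

Three atoms from one partner and two from the other make a ring, and the labels say which end goes where. C6 joins C9, the carbon with the methoxy group, and N4 joins C1, the methylene end.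

The product is `CO[C@@H:9]1[C:6](C(F)(F)F)=[N:3][N:4](C)[CH2:1]1`. Its ring runs C9, C6, N3, N4, C1 and back to C9, five atoms in all. C6 keeps its trifluoromethyl group and has its double bond to N3. N4 keeps its methyl group and has single bonds to N3 and C1. C9 holds the methoxy group and a hydrogen, and it is drawn as a stereocentre. The formal charges on N3 and N4 are gone in the product as drawn.

C6-C9 and N4-C1 belong to the same step, and at the saddle point the reacting atoms C1, N3, N4, C6 and C9 form a ring of five atoms. The structures take me this far. The height of that pass is the next question.

Each number in a solvent rests on single points at the gas-phase geometries, in electronic energy at B3LYP-D3(BJ)/def2-SVP, and is set against the gas phase; the barrier is counted from the complex of the two partners; up to 0.5 kcal/mol counts as about the same. The calculation finds a barrier of 11.1 kcal/mol in the gas phase. Acetonitrile raises the barrier by 1.1 kcal/mol in the conductor-like model and raises it by 0.8 kcal/mol in SMD. Toluene raises the barrier by 0.6 kcal/mol in the conductor-like model and raises it by 0.1 kcal/mol in SMD: the second counts as about the same as in the gas phase. In the conductor-like model the barrier comes out about the same in acetonitrile and in toluene: 0.5 kcal/mol apart. Charges are IAO charges. The labelled atoms are C1 and C9 of the alkene unit and N3, N4 and C6 of the other partner: C6-C9 and N4-C1 form between them, C9-C1 drops to a single bond, and C6-N3 drops to a double bond. At the transition state the labelled atoms bear 0.25 e less charge, signs aside, than at the reactant end of the path. In every 100 steps computed alike whose labelled atoms bear over 0.10 e less charge, signs aside, at the transition state, acetonitrile in the conductor-like model lowers the barrier in 31, raises it in 34 and leaves it about the same in 35: this step belongs to the 34 with the higher barrier; in SMD acetonitrile raises this step's barrier.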